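Which bonds have to be made and broken in `COC(=O)[c:3]1[n:11][cH:6][cH:4][n:5][n:1]1.C[C:8](C)=[CH2:2]>>COC(=O)[C@:3]12[N:11]=[CH:6][C@H:4]([N:5]=[N:1]1)[CH2:2][C:8]2(C)C`? The step drawn here, read from left to right, is a Diels-Alder reaction of an azine with an alkene.

Two bonds form, C3-C8 and C4-C2. Each joins a ring carbon of the azine to a carbon of the alkene, and no bond breaks.

What are the two molecules on the left? The azine `COC(=O)[c:3]1[n:11][cH:6][cH:4][n:5][n:1]1` is a six-membered ring of three carbons and three nitrogens. C3 stands between N1 and N11 and carries the methyl ester group. C4 stands between N5 and C6 and carries one hydrogen. The alkene `[CH2:2]=[C:8](C)C` has its double bond between C2, which carries two hydrogens, and C8, which carries two methyl groups.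

Which end of the alkene goes to which ring carbon? C8 bonds to C3, and C2 bonds to C4.

What becomes of the bonds next to the new ones? C8-C2 drops to a single bond. C3-N1, N5-C4, C3-N11 and C6-C4 each drop to a single bond. N1-N5 rises to a double bond, and N11-C6 rises to a double bond.

What is the product? It is the single molecule `COC(=O)[C@@:3]12[N:11]=[CH:6][C@@H:4]([CH2:2][C:8]1(C)C)[N:5]=[N:1]2`, in which C3 and C4 are bridgeheads linked by three two-atom bridges: N1 and N5, N11 and C6, C8 and C2.

Both levels are run on one set of geometries, from B3LYP-D3(BJ)/def2-SVP; a reaction energy is the difference between the separate, relaxed molecules of the two sides; the comparison is of electronic energies in the gas phase. For this step the calculation gives a reaction energy of -2.8 kcal/mol at B3LYP/def2-SVP and of -14.7 kcal/mol at B3LYP-D3(BJ)/def2-SVP, a shift of -11.9 kcal/mol. For this class (586 counted steps), the median shift is -10.4 kcal/mol, with eight of ten between -12.3 kcal/mol and -8.6 kcal/mol; among those counted, this step lies inside that span. Given a further step of the class, the reaction energy at B3LYP-D3(BJ)/def2-SVP is estimated as the one at B3LYP/def2-SVP less 10.4 kcal/mol; the margin is 1.9 kcal/mol, that span's farthest reach from its median; it is the shift's spread that the margin measures: how near either level comes to the true value is another matter. Worked on this step, -2.8 kcal/mol less 10.4 kcal/mol makes -13.2 kcal/mol, where B3LYP-D3(BJ)/def2-SVP gives -14.7 kcal/mol, a gap of 1.5 kcal/mol, inside the margin.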